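Here is the problem as it is set. Take the reaction `C[C:1](=O)[O:8][CH2:4][O:5]O>>[O:8]=[CH2:4].C[C:1](=O)[O:5]O`. How high is the barrier above the reactant, and which of the two bonds at the acyl carbon, C1-O8 or C1-O5, is further along at the transition state? Bond orders (Wiberg, IAO basis) and IAO charges are ours, at B3LYP-D3(BJ)/def2-SVP on the geometries of the RGD1 data set. The saddle point and the energies are that set's own: electronic energies at B3LYP-D3/TZVP in the gas phase, each side as the set optimised it, each molecule on its own. The set assigned the saddle point to this reaction with a trained classifier, and it reports no path followed from it at a DFT level.

Now the solution, and you begin with the drawn structures. In the reactant `C[C:1](=O)[O:8][CH2:4][O:5]O` the acyl carbon C1 is bonded to O8, O8 to the methylene carbon C4, and C4 to the peroxy oxygen O5. In the products, `[O:8]=[CH2:4]` and `C[C:1](=O)[O:5]O`, C1 is bonded to O5. Which bonds change? C1-O5 forms, C1-O8 breaks, C4-O5 breaks, and C4-O8 rises to a double bond. What shape does that give? At the transition state the reacting atoms make a ring of four.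

What would you say with no computer at hand? The forecaster reasoned that an empty pi-type orbital on the acyl carbon should let O5 attack in an addition-like fashion, and that this should ease the shift compared with an alkyl group. It thought the peroxy oxygen a poor nucleophile and the ring tight, and it expected the cleavage of C4-O5 to add to the cost. The forecaster pictured the acyl carbon between the two oxygens, with both bonds expected to be stretched beyond a normal ester single bond. The forming bond should be fairly developed, and the breaking one was expected to be stretched as much or a little further.

How high is the climb? The calculation finds a 51.3 kcal/mol barrier above the reactant. The blind forecast of 50.0 kcal/mol for the barrier was 1.3 kcal/mol too low, which counts as a hit. Between the two sides you have a reaction energy that comes to 16.0 kcal/mol. For the way back that leaves a 35.3 kcal/mol reverse barrier above the separate products.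

Where does C1 sit in the ring? C1-O5 at the transition state, 1.75 Å, is shorter than C1-O8, 1.97 Å. On the new bond: the blind forecast of 1.75 Å for C1-O5 at the transition state was exactly right, which counts as a hit. As for the old ester bond, the forecast of 1.85 Å for C1-O8 was 0.12 Å too short, which counts as a hit. And how far has each come? In bond order, C1-O5 has made 46% of its change in bond order, and C1-O8 has made 71% of its change in bond order.

Answer: a barrier of 51.3 kcal/mol above the reactant at B3LYP-D3/TZVP; C1-O8 further along than C1-O5 at the transition state.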